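Two ring bonds have to break in `C1CCC([n:2]2[n:5][n:6][cH:3][n:7]2)C1>>C1CCC([N-:2][N+:7]#[CH:3])C1.[N:6]#[N:5]`, C3-N6 and N2-N5, and none has to form. Both belong to the five-membered ring of `[cH:3]1[n:6][n:5][n:2](C2CCCC2)[n:7]1`, in which N2 carries the cyclopentyl group and is bonded to N5 and N7, while C3 stands between N6 and N7. Cutting the ring at these two places leaves two fragments. N5 and N6 depart as `N#N`, drawn with a triple bond between them. N2, N7 and C3 stay attached to the cyclopentyl group as the open chain of `[CH:3]#[N+:7][N-:2]C1CCCC1`, drawn with a negative formal charge on N2, a positive formal charge on N7 and a triple bond between N7 and C3. The step drawn here, read from left to right, is a loss of dinitrogen from a 2-substituted tetrazole to a nitrile imine.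

The saddle point of this step and the minima on both sides were optimised at B3LYP-D3(BJ)/def2-SVP, and every other level here is a single point on those structures. How high is the barrier at the level of the geometry? What do the other levels give for the same saddle point? What does each level give for the two sides of the reaction? And how far does each single-point barrier stand from the barrier at the level of the geometry? Energies are given in electronic energy at B3LYP-D3(BJ)/def2-SVP in the gas phase and a barrier is counted from the reactant at its lowest located minimum, unless something else is named.

The optimised saddle point carries a 45.7 kcal/mol barrier above the reactant at its lowest located minimum, in electronic energy at B3LYP-D3(BJ)/def2-SVP in the gas phase. The first single point gives a 54.3 kcal/mol barrier above the reactant at its lowest located minimum, in electronic energy at M06-2X/6-31G(d)//B3LYP-D3(BJ)/def2-SVP in the gas phase. The second single point gives a 52.6 kcal/mol barrier above the reactant at its lowest located minimum, in electronic energy at ωB97M-V/def2-TZVP//B3LYP-D3(BJ)/def2-SVP in the gas phase. The third gives a 56.5 kcal/mol barrier above the reactant at its lowest located minimum, in electronic energy at ωB97X-D/def2-SVP//B3LYP-D3(BJ)/def2-SVP in the gas phase.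

Now the two sides of the reaction. Dinitrogen and the open chain stand apart from the tetrazole by a 27.2 kcal/mol reaction energy between the separate, relaxed molecules of the two sides, in electronic energy at B3LYP-D3(BJ)/def2-SVP in the gas phase. The first single point gives a 31.6 kcal/mol reaction energy between the separate, relaxed molecules of the two sides, in electronic energy at M06-2X/6-31G(d)//B3LYP-D3(BJ)/def2-SVP in the gas phase. Next comes a 26.9 kcal/mol reaction energy between the separate, relaxed molecules of the two sides, in electronic energy at ωB97M-V/def2-TZVP//B3LYP-D3(BJ)/def2-SVP in the gas phase. The third single point gives a 34.3 kcal/mol reaction energy between the separate, relaxed molecules of the two sides, in electronic energy at ωB97X-D/def2-SVP//B3LYP-D3(BJ)/def2-SVP in the gas phase.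

The shifts of the barrier come last. With B3LYP-D3(BJ)/def2-SVP as the reference, M06-2X/6-31G(d)//B3LYP-D3(BJ)/def2-SVP gives a barrier, counted from the reactant at its lowest located minimum, that is 8.6 kcal/mol higher, in electronic energy in the gas phase. Next, with B3LYP-D3(BJ)/def2-SVP as the reference, ωB97M-V/def2-TZVP//B3LYP-D3(BJ)/def2-SVP gives a barrier, counted from the reactant at its lowest located minimum, that is 6.9 kcal/mol higher, in electronic energy in the gas phase. Finally, with B3LYP-D3(BJ)/def2-SVP as the reference, ωB97X-D/def2-SVP//B3LYP-D3(BJ)/def2-SVP gives a barrier, counted from the reactant at its lowest located minimum, that is 10.8 kcal/mol higher, in electronic energy in the gas phase.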